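Look at the two partners as drawn. `COC(=O)c1cccc([C:4]#[N+:3][S-:8])c1` is a nitrile sulfide: a carbon, C4, triple-bonded to N3, with the sulfur S8 on the far side of that nitrogen. C4 carries the aryl ring directly, and that ring bears an ester group at the meta position. S8 carries no group at all, only its formal negative charge, and N3 has the formal positive charge. The other partner is propene, `C[CH:6]=[CH2:2]`: C6 holds the methyl group and one hydrogen, and C2 is a bare methylene end.

The alkene can go on in two ways, and the fork is plain from the drawing. In the substituted carbon at carbon path, C4-C6 forms and S8-C2 forms, giving `COC(=O)c1cccc([C:4]2=[N:3][S:8][CH2:2][C@@H:6]2C)c1`. In the substituted carbon at sulfur path, C4-C2 forms and S8-C6 forms, giving `COC(=O)c1cccc([C:4]2=[N:3][S:8][C@H:6](C)[CH2:2]2)c1`. Both products carry a five-membered ring with one carbon-nitrogen double bond in it. They differ in where the methyl group lands: on the ring carbon next to the aryl-bearing carbon in one, on the ring carbon next to sulfur in the other. In each path the double bond of propene drops to a single bond, and the C4-N3 triple bond drops to a double bond.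

Before any calculation, the forecaster reasoned that the filled pi orbital of the alkene would do the main work against the empty orbital of the dipole. It reasoned that the methyl group would put the larger lobe of that filled orbital on C2. The forecaster thought that the empty orbital of the dipole would be concentrated on C4. Matching the large lobes should pair C2 with C4 and leave C6 for S8. A methyl group on the carbon approaching C4 would sit near the aryl ring and should raise the barrier, while a methyl group on the carbon approaching sulfur should cost little. The forecaster judged that the substituted carbon at sulfur path would have the lower barrier.

What follows is electronic energy at ωB97M-V/def2-TZVP on geometries from B3LYP-D3(BJ)/def2-SVP in the gas phase wherever nothing else is named, with each barrier counted from the separated molecules. On the two barriers, the blind forecast that the substituted carbon at sulfur path would have the lower barrier does not hold: the barrier in electronic energy above the separated molecules at ωB97M-V/def2-TZVP//B3LYP-D3(BJ)/def2-SVP in the gas phase on the substituted carbon at sulfur path, 9.4 kcal/mol, and that on the substituted carbon at carbon path, 10.2 kcal/mol, are about the same.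

What does each saddle point look like? Each path makes two new bonds, so there are two numbers per path to read. By bond order is meant the Wiberg bond order in the IAO basis, at B3LYP-D3(BJ)/def2-SVP. C4-C6 stands at 29% of its change in bond order at the transition state of the substituted carbon at carbon path, and S8-C2 stands at 27% of its change in bond order. Over on the rival path, C4-C2 stands at 29% of its change in bond order at the transition state of the substituted carbon at sulfur path, and S8-C6 stands at 24% of its change in bond order. Side by side, the mean share of their change in bond order that the two forming bonds have made at the transition state of the substituted carbon at sulfur path, 26%, and that at the transition state of the substituted carbon at carbon path, 28%, are about the same. The transition state is early in both paths.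

How evenly do the two new bonds move within each path? The synchronicity at the transition state of the substituted carbon at carbon path, 0.97, is larger than that at the transition state of the substituted carbon at sulfur path, 0.91.

Now the far side of both transition states, the ring products. The reaction energy in electronic energy between the separate, relaxed molecules of the two sides at ωB97M-V/def2-TZVP//B3LYP-D3(BJ)/def2-SVP in the gas phase on the substituted carbon at sulfur path, -53.9 kcal/mol, and that on the substituted carbon at carbon path, -53.1 kcal/mol, are about the same.

Back to the two saddle points, set against each other: the barrier in electronic energy above the separated molecules at ωB97M-V/def2-TZVP//B3LYP-D3(BJ)/def2-SVP in the gas phase of the substituted carbon at carbon path and that of the substituted carbon at sulfur path lie 0.8 kcal/mol apart, which counts as about the same. The substituted carbon at sulfur path and the substituted carbon at carbon path lie too close to name a winner. For the same two transition states, the barrier in electronic energy above the separated molecules at B3LYP-D3(BJ)/def2-SVP in the gas phase on the substituted carbon at sulfur path, 4.8 kcal/mol, and that on the substituted carbon at carbon path, 5.8 kcal/mol, are about the same.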